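Study notes: one change in a pair of cycloadditions. Start with the drawing, here the fluoro member: `CC[C:9]1=[CH:4][CH:6]=[CH:1]C1.FC[CH:2]=[O:3]>>CC[C@@:9]12C[C@@H:1]([CH:6]=[CH:4]1)[C@H:2](CF)[O:3]2`. Both members share the diene `CC[C:9]1=[CH:4][CH:6]=[CH:1]C1`. An ethyl group sits on C9, one end of the diene, and a ring methylene joins C9 to C1, the other end. The aldehyde supplies the other two reacting atoms, its carbon C2 and its oxygen O3. C1-C2 forms and C9-O3 forms. Read around, C1, C6, C4, C9, O3 and C2 make a ring of six atoms. C6-C4 rises to a double bond, while C1-C6 and C4-C9 drop to single bonds. C2-O3 drops to a single bond as well.

C2 bears a hydrogen and a methylene. The methylene is next to reacting atom C2, and the varied group stands on it, one carbon removed from C2. That group is fluorine in `O=CCF`. In `O=CCc1ncco1` it is an oxazole ring, joined through its carbon between ring oxygen and ring nitrogen.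

The forecaster reasoned that the alkyl group would make the diene electron-rich. It reasoned that the barrier would hang mainly on the empty orbital of the carbonyl group. Fluorine should pull strongly through the single bonds and lower that orbital even across the methylene. The oxazole ring should withdraw too, but its pull through the methylene should be weaker. The forecaster expected the fluoro member to have the lower barrier, and it guessed the size of the gap.

Unless something else is named, barriers are counted from the separated molecules and given in electronic energy, in the gas phase, at ωB97M-V/def2-TZVP//B3LYP-D3(BJ)/def2-SVP. The members are compared by their exo transition states, and the endo ones are left out. On the direction of the gap, the blind forecast that the fluoro member would have the lower barrier holds: the barrier in electronic energy above the separated molecules at ωB97M-V/def2-TZVP//B3LYP-D3(BJ)/def2-SVP in the gas phase for the fluoro member, 15.0 kcal/mol, is lower than that for the oxazol-2-yl member, 16.1 kcal/mol. Set side by side, the barrier in electronic energy above the separated molecules at ωB97M-V/def2-TZVP//B3LYP-D3(BJ)/def2-SVP in the gas phase of the oxazol-2-yl member lies 1.1 kcal/mol above that of the fluoro member. The blind forecast of 1.5 kcal/mol for the gap by which the fluoro member would lie below the other, both barriers taken in electronic energy above the separated molecules at ωB97M-V/def2-TZVP//B3LYP-D3(BJ)/def2-SVP in the gas phase, came out 0.4 kcal/mol too large, which counts as a hit.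

Now the transition states. C2 carries the methylene with the varied group, and C2 is one end of C1-C2. The next bonds to ask about are C1-C2 and its partner C9-O3. By bond order is meant the Wiberg bond order in the IAO basis, at B3LYP-D3(BJ)/def2-SVP. How far has each forming bond come in each member? For the fluoro member, at the transition state of the fluoro member, C9-O3 is less advanced than C1-C2. Turning to the oxazole ring, at the transition state of the oxazol-2-yl member, C1-C2 is further along than C9-O3. Across the pair, the two members are about the same in the mean share of their change in bond order that the two forming bonds have made, the share of its change in bond order that C1-C2 has made, the share of its change in bond order that C9-O3 has made and the synchronicity, all at the transition state. Along the path, the transition state is central in both members.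

The step ends in the bridged ether, and here the reaction energy in electronic energy between the separate, relaxed molecules of the two sides at ωB97M-V/def2-TZVP//B3LYP-D3(BJ)/def2-SVP in the gas phase for the fluoro member, -17.0 kcal/mol, and that for the oxazol-2-yl member, -16.3 kcal/mol, are about the same. Beside all this comes a second pair of barriers: the barrier in electronic energy above the separated molecules at B3LYP-D3(BJ)/def2-SVP in the gas phase for the fluoro member, 10.7 kcal/mol, is lower than that for the oxazol-2-yl member, 12.3 kcal/mol.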